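`O=[C:1]1[O:5][CH2:3][CH:8]=[CH:6][C@@H:4]1c1ccoc1>>O=[C:1]=[O:5].c1cc(/[CH:4]=[CH:6]\[CH:8]=[CH2:3])co1`

`O=[C:1]1[O:5][CH2:3][CH:8]=[CH:6][C@H:4]1C(F)F>>O=[C:1]=[O:5].FC(F)/[CH:4]=[CH:6]\[CH:8]=[CH2:3]`

Taken from left to right as drawn, the one reaction is a retro-hetero-Diels-Alder loss of carbon dioxide from a 3,6-dihydro-2-pyranone to a diene and so is the other.

The single change between the two structures is the group on C4: a 3-furyl ring in the 3-furyl member, a difluoromethyl group in the difluoromethyl member. On the left-hand side, each member is one molecule with a six-membered ring that contains one ring oxygen atom and a carbonyl group. In that ring, the carbonyl carbon C1 is bonded to O5 and C4, O5 to C3, C3 to C8, and C6 to C4, with a double bond between C8 and C6. On the right-hand side, each member has two molecules: carbon dioxide, which holds C1 and O5, and an open-chain diene with the atoms C4, C6, C8 and C3 in a row. In both members, two ring bonds are gone, C4-C1 and C3-O5. C4-C6 rises to a double bond, C8-C3 rises to a double bond, and O5-C1 rises to a double bond, while C6-C8 drops to a single bond. The changed group sits directly on C4 on both sides, an atom whose bonds change. On the left-hand side, C4 is a ring carbon next to C1; on the right-hand side, C4 is one end of the diene, and C3, a methylene end, is the other.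

Only the kind of energy changes; level and medium stay B3LYP-D3(BJ)/def2-SVP and the gas phase; which member has the lower, that is the more negative, reaction energy is said only for differences above 1.0 kcal/mol; the same structures, optimised at B3LYP-D3(BJ)/def2-SVP, are used for both kinds of energy, and the harmonic frequencies come from that level; a reaction energy is, for both members, the difference between the separate, relaxed molecules of the two sides, left-hand side subtracted from right-hand side; free energy is meant at 298.15 K, with each molecule as an ideal gas at 1 atm; both reactions split one molecule into two; the entropy gained with the new free motion enters only the free energy, with a minus sign. The 3-furyl member's reaction energy in electronic energy amounts to -2.7 kcal/mol, the difluoromethyl member's to 3.4 kcal/mol: a difference of 6.1 kcal/mol, and the 3-furyl member lies lower. Taken in free energy, the reaction energy is -17.4 kcal/mol in the 3-furyl member's case and -11.5 kcal/mol in the difluoromethyl member's; the difference comes to 5.9 kcal/mol, and the lower value belongs to the 3-furyl member. The difluoromethyl member's reaction energy less the 3-furyl member's equals the energy of an exchange on paper, in which the difluoromethyl member's reaction runs forwards and the 3-furyl member's backwards. The shifts from electronic energy to free energy are -14.7 kcal/mol (the 3-furyl member) and -14.9 kcal/mol (the difluoromethyl member); the difference reads +6.1 kcal/mol in electronic energy and +5.9 kcal/mol in free energy and so changes by 0.2 kcal/mol. In this class, where 300 pairs of 247 reactions are counted, the median sizes are 14.4 kcal/mol for the shift of a reaction energy and 0.5 kcal/mol for the change of a difference; in eight pairs out of ten the change stays at 1.2 kcal/mol or less; ranking is possible in electronic energy for 215 pairs: in free energy the ranking comes out the same in 176, opposite in 1, too close to call in 38; this pair was itself counted. Looking ahead to the next pair of this class, the difference in free energy can be put equal to the one in electronic energy, a rule that is off by 1.2 kcal/mol or less eight times out of ten; the lower member stays the lower in 176 of 215 pairs that can be ranked; single reaction energies are shifted at least twice as much, 14.4 kcal/mol against 0.5 kcal/mol in the median; whether the harmonic treatment is right in itself, these counts do not say. This pair's own difference changes by 0.2 kcal/mol between the two settings, within the rule's 1.2 kcal/mol; the ranking is the same both times: the 3-furyl member lies lower in electronic energy and in free energy.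

How often such an estimate holds was counted on some computed cases of the class; for further cases it may hold less often.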